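The reactant `C([C:1]#[CH:4])[CH2:5][NH:6][CH:8]=[O:9]` carries a terminal alkyne and a formamide group, joined by a chain of two methylene groups. C1 is the internal alkyne carbon and C4 the terminal one, which bears a hydrogen. C5 is the methylene carbon bonded to the amide nitrogen N6, and N6 is bonded to the formyl carbon C8, which carries the carbonyl oxygen O9. The product `[H]/[N:6]=[CH:8]\[O:9][CH:4]=[C:1]1C[CH2:5]1` is one molecule. Set beside the reactant, it shows which bonds change. C5-C1 forms and gives a three-membered ring made of C1, C5 and the unlabelled methylene carbon. O9-C4 forms and ties the oxygen to the former alkyne terminus. N6-C5 breaks. C8-N6 rises to a double bond, O9-C8 drops to a single bond, and the triple bond of the alkyne is drawn as a double bond in the product. The reacting atoms C5, C1, C4, O9, C8 and N6 form a ring of six atoms at the transition state.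

What would one expect from the structures alone? The forecaster reasoned that an amide nitrogen is a poor leaving group on a saturated carbon. It reasoned that the carbonyl oxygen of a neutral amide is a weak nucleophile and that the alkyne carbons are not activated. A small ring would have to be built while the alkyne accepts two new sigma bonds, and the forecaster expected a climb beyond what a thermal reaction would tolerate. For the saddle point, the forecaster argued that pulling C5 from N6 is what should let C5 reach C1 and should give the oxygen its nucleophilic character. The forecaster thought that C4 would become receptive only with the ring partly closed. The cleavage was therefore expected to be the more developed change. The forecaster expected close values for the two distances, with the breaking bond somewhat the longer of the two.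

The geometry of the saddle point shows C5-C1 at 2.14 Å and O9-C4 at 1.91 Å and N6-C5 at 2.32 Å at the transition state. For comparison, the calculation gives an N6-C5 distance of 1.46 Å in the reactant as the data set optimised it, and for the two new bonds it gives a C5-C1 distance of 1.47 Å in the product as the data set optimised it and an O9-C4 distance of 1.39 Å. On the oxygen-carbon distance: the blind forecast of 2.05 Å for O9-C4 at the transition state came out 0.14 Å too long, which counts as a hit. On the nitrogen-carbon distance: the forecast of 2.15 Å for N6-C5 came out 0.17 Å too short.

How far has each bond come? Here bond orders are Wiberg bond orders in the IAO basis and charges are IAO charges, at B3LYP-D3(BJ)/def2-SVP on the data set's geometries. The calculation gives N6-C5 with a bond order of 0.33 at the transition state, and N6-C5 stands at 67% of its change in bond order. For the two new bonds, the bond order of C5-C1 at the transition state, 0.40, and that of O9-C4, 0.38, are about the same; C5-C1 stands at 39% of its change in bond order at the transition state, and O9-C4 stands at 39% of its change in bond order. On the comparison of cleavage and oxygen attack: the blind forecast that N6-C5 would be further along than O9-C4 at the transition state holds: N6-C5 is further along than O9-C4 at the transition state. Within the formamide unit the calculation gives C8-N6 with a bond order of 1.57 at the transition state and O9-C8 with a bond order of 1.37, and the alkyne shows C1-C4 with a bond order of 2.42. Where does charge collect on the departing nitrogen? The calculation gives a charge of -0.33 e on N6 in the reactant as the data set optimised it and then a charge of -0.46 e on N6 at the transition state. Over the three bonds, on average the three forming and breaking bonds stand at 48% of their change in bond order, and the saddle point is central.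

The energies remain, and for them barriers are counted from the reactant as the data set optimised it; unless something else is named they are given in enthalpy, in the gas phase, at B97-D3/def2-mSVP. The energies at B97-D3/def2-mSVP are those of the data set of Grambow, Pattanaik and Green; the set checked that the motion of the imaginary mode fits the bonds that change and reports no path followed down from the saddle point; bond orders, charges and any energy named at B3LYP-D3(BJ)/def2-SVP are ours, on the data set's geometries. The calculation gives an 80.1 kcal/mol barrier in enthalpy at B97-D3/def2-mSVP in the gas phase (above the reactant as the data set optimised it). On this height: the blind forecast of 62.0 kcal/mol for the barrier in enthalpy at B97-D3/def2-mSVP in the gas phase (above the reactant as the data set optimised it) came out 18.1 kcal/mol too low. The two sides are set against each other by a reaction energy of 19.0 kcal/mol in enthalpy at B97-D3/def2-mSVP in the gas phase (between the two sides as the data set optimised them). For the back reaction the calculation gives a 61.1 kcal/mol reverse barrier in enthalpy at B97-D3/def2-mSVP in the gas phase (above the product as the data set optimised it).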